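Three groups stand on or next to the reacting atoms in `COC(OC)/[C:7]([CH-:8][N+:1]#[C:9]C)=[N:5]\C>>COC(OC)[c:7]1[cH:8][n:1][c:9](C)[n:5]1C`: a methyl group on C9, a methyl group on N5, and a dimethoxymethyl group on C7, the carbon joined to N5 by a double bond. As drawn, from left to right, this step is a ring closure of a C-imidoyl nitrile ylide to an imidazole. In the reactant an open chain runs from N5 through C7 and C8 to N1 and on to C9. C8 carries one hydrogen and the formal negative charge, while N1 carries the formal positive charge and is joined to C9 by a triple bond. C9 and N5 stand at the two ends of this chain. C9-N5 forms and closes the chain into a ring of five atoms. The product, an imidazole, carries no formal charge. In its drawing with alternating bonds, C7-N5 drops to a single bond, C8-C7 rises to a double bond, and C9-N1 is a double bond in place of the triple bond of the reactant. N5 is then bonded to three carbons: C7, C9 and the carbon of its methyl group. Every structure stays as optimised in the gas phase; a solvent model changes the energy alone; every barrier is taken from the reactant at its lowest located minimum; the level is B3LYP-D3(BJ)/def2-SVP throughout, and the kind of energy is electronic. This step has a barrier of 1.4 kcal/mol in the gas phase and one of 2.4 kcal/mol in a conductor-like polarizable continuum model of acetonitrile, a shift of +1.0 kcal/mol with the change of medium. Looking at all 64 counted steps of this class, the barrier shifts by a median of +0.9 kcal/mol, in eight of ten steps by +0.4 kcal/mol to +1.3 kcal/mol; this step belongs to those counted and lies within that span. Turning to a further step of this class, its barrier in the gas phase plus 0.9 kcal/mol stands for the one in the conductor-like model of acetonitrile, in most cases within 0.5 kcal/mol, the span's greatest distance from the median; such a margin leaves the continuum model's own error aside; at 0.5 kcal/mol the margin is over half of the median's 0.9 kcal/mol: the rule says which way the barrier shifts rather than how far. Taking this step as the case, 1.4 kcal/mol plus 0.9 kcal/mol is 2.3 kcal/mol; computed in the conductor-like model of acetonitrile, the barrier is 2.4 kcal/mol; the gap, 0.1 kcal/mol, lies inside the margin; without the 0.9 kcal/mol of the rule the gap is 1.0 kcal/mol.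

How often such an estimate holds was counted on some computed cases of the class; for further cases it may hold less often.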